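`Clc1cccc([N:3]=[N+:8]=[N-:1])c1.CO/[CH:4]=[CH:7]/C#N`

How high is the barrier of this step at each level of theory, and how far does each level stand from the level of the geometry?

The ring in which the bonds change holds five reacting atoms at the saddle point, namely N3, N8, N1, C7 and C4, in the reaction `Clc1cccc([N:3]=[N+:8]=[N-:1])c1.CO/[CH:4]=[CH:7]/C#N>>CO[C@@H:4]1[N:3](c2cccc(Cl)c2)[N:8]=[N:1][C@H:7]1C#N`. In the azide, N3 bears the chlorinated benzene ring, and N8 stands between N3 and N1. In the alkene, C4 bears the methoxy group and C7 bears the cyano group. N3-C4 forms and N1-C7 forms, and these are the two new bonds. C4-C7 drops to a single bond, and N3-N8 drops to a single bond. The product carries a five-membered ring. As drawn, from left to right, this step is a 1,3-dipolar cycloaddition of an azide to an alkene.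

The saddle point and the minima on both sides were optimised at B3LYP-D3(BJ)/def2-SVP, and every other level named here is a single point on those structures. What barrier does each level give? For the energies, here the level is B3LYP-D3(BJ)/def2-SVP in the gas phase, energies are told in electronic energy and a barrier is measured from the separated molecules, save where something else is named. On its own structures, the step has a barrier that comes to 15.8 kcal/mol in electronic energy above the separated molecules at B3LYP-D3(BJ)/def2-SVP in the gas phase. The next single point yields a barrier that comes to 23.4 kcal/mol in electronic energy above the separated molecules at B3LYP/def2-SVP//B3LYP-D3(BJ)/def2-SVP in the gas phase. Three levels then share one functional and differ in basis set. The first of them yields a barrier that comes to 19.2 kcal/mol in electronic energy above the separated molecules at M06-2X/6-31G(d)//B3LYP-D3(BJ)/def2-SVP in the gas phase. The second yields a barrier that comes to 20.8 kcal/mol in electronic energy above the separated molecules at M06-2X/6-311+G(d,p)//B3LYP-D3(BJ)/def2-SVP in the gas phase. The third yields a barrier that comes to 24.6 kcal/mol in electronic energy above the separated molecules at M06-2X/def2-TZVP//B3LYP-D3(BJ)/def2-SVP in the gas phase. The remaining level yields a barrier that comes to 19.6 kcal/mol in electronic energy above the separated molecules at ωB97X-D/def2-SVP//B3LYP-D3(BJ)/def2-SVP in the gas phase.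

What of the two ends of the step? In the same order of levels, the calculation has a -18.2 kcal/mol reaction energy in electronic energy between the separate, relaxed molecules of the two sides at B3LYP-D3(BJ)/def2-SVP in the gas phase, and beside it stands a -9.9 kcal/mol reaction energy in electronic energy between the separate, relaxed molecules of the two sides at B3LYP/def2-SVP//B3LYP-D3(BJ)/def2-SVP in the gas phase. The three levels that share a functional bring a -26.4 kcal/mol reaction energy in electronic energy between the separate, relaxed molecules of the two sides at M06-2X/6-31G(d)//B3LYP-D3(BJ)/def2-SVP in the gas phase, a -23.2 kcal/mol reaction energy in electronic energy between the separate, relaxed molecules of the two sides at M06-2X/6-311+G(d,p)//B3LYP-D3(BJ)/def2-SVP in the gas phase and a -19.0 kcal/mol reaction energy in electronic energy between the separate, relaxed molecules of the two sides at M06-2X/def2-TZVP//B3LYP-D3(BJ)/def2-SVP in the gas phase. The remaining level brings a -25.2 kcal/mol reaction energy in electronic energy between the separate, relaxed molecules of the two sides at ωB97X-D/def2-SVP//B3LYP-D3(BJ)/def2-SVP in the gas phase.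

How far, then, does each barrier stand from that of the geometry's own level? The dispersion term comes up for its own count: at B3LYP-D3(BJ)/def2-SVP, in electronic energy, the D3(BJ) dispersion term lowers the barrier, counted from the separated molecules, by 7.6 kcal/mol. For the first of the three basis sets, in electronic energy in the gas phase, the change from B3LYP-D3(BJ)/def2-SVP to M06-2X/6-31G(d)//B3LYP-D3(BJ)/def2-SVP raises the barrier, counted from the separated molecules, by 3.4 kcal/mol. For the second, in electronic energy in the gas phase, the change from B3LYP-D3(BJ)/def2-SVP to M06-2X/6-311+G(d,p)//B3LYP-D3(BJ)/def2-SVP raises the barrier, counted from the separated molecules, by 5.0 kcal/mol. For the third, in electronic energy in the gas phase, the change from B3LYP-D3(BJ)/def2-SVP to M06-2X/def2-TZVP//B3LYP-D3(BJ)/def2-SVP raises the barrier, counted from the separated molecules, by 8.8 kcal/mol. For the remaining level, in electronic energy in the gas phase, the change from B3LYP-D3(BJ)/def2-SVP to ωB97X-D/def2-SVP//B3LYP-D3(BJ)/def2-SVP raises the barrier, counted from the separated molecules, by 3.8 kcal/mol.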